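`CO[B:8](OC)[CH2:5][C:2]#[CH:3].CC(C)(F)[CH:1]=[O:4]`

C3-C1 and B8-O4 have to form and C5-B8 has to break in this step: `CO[B:8](OC)[CH2:5][C:2]#[CH:3].CC(C)(F)[CH:1]=[O:4]>>CO[B:8](OC)[O:4][C@H:1](C(C)(C)F)[CH:3]=[C:2]=[CH2:5]`. The step drawn here, read from left to right, is a propargylboration of an aldehyde, in which the far end of the triple bond takes the carbonyl carbon over a ring of six. The left side has two molecules. One, `[CH:3]#[C:2][CH2:5][B:8](OC)OC`, is a propargyl boronate: boron B8 carries two methoxy groups and the methylene carbon C5, and C5 stands on the alkyne carbon C2, whose partner C3 is the terminal carbon with its one hydrogen. The other, `CC(C)(F)[CH:1]=[O:4]`, is an aldehyde: its carbonyl carbon C1 bears a carbon with one fluorine and two methyl groups, and its carbonyl oxygen is O4. The right side has one molecule, `[CH2:5]=[C:2]=[CH:3][C@H:1]([O:4][B:8](OC)OC)C(C)(C)F`, a borate ester that also holds an allene. The new bond C3-C1 joins the terminal alkyne carbon to the carbonyl carbon, and the new bond B8-O4 joins boron to the carbonyl oxygen. C5-B8 is lost, and C5 ends as the methylene end of the allene. C2-C5 rises to a double bond. C3-C2, drawn triple in the boronate, is drawn double in the allene. O4-C1 drops to a single bond. C1 is a stereocentre in the product, drawn as one configuration. B8 carries three oxygens on the right side: O4 and those of the two methoxy groups. Energies, geometries and harmonic frequencies alike come from B3LYP-D3(BJ)/def2-SVP, gas phase; throughout this class two molecules become one; for both reaction energies the reactant side's energy is taken off the product side's: a difference between the separate, relaxed molecules of the two sides; free energies are for ideal gases at 298.15 K, each species at 1 atm. The correction of this step is +16.6 kcal/mol: its reaction energy is -51.5 kcal/mol in electronic energy and -34.9 kcal/mol in free energy. The entropy term alone comes to +13.8 kcal/mol: the product is one molecule where two moved and turned freely, and that motion is now vibration; beside the entropy term stands +2.8 kcal/mol of zero-point energy and thermal enthalpy. Whatever the class, over 22,021 computed steps in which two molecules become one, the largest with 28 non-hydrogen atoms, +18.1 kcal/mol is the median correction, and from +16.1 kcal/mol to +19.7 kcal/mol lie four in five; where no class is known, add 18.1 kcal/mol to the electronic reaction energy and keep a margin of 2.0 kcal/mol. That margin comes from the classes counted, most of them cycloadditions, and does not hold for every class: many steps that join two molecules add only about 15 kcal/mol. Within the class, over 34 counted steps, the correction has its median at +15.9 kcal/mol; +14.8 kcal/mol to +16.7 kcal/mol holds four of five; the step told here stands inside that range. Knowing the class sharpens the estimate: add 15.9 kcal/mol to the electronic reaction energy of a further step to reach the one in free energy, margin 1.1 kcal/mol (how far that range reaches from its median); such a margin covers the correction alone and says nothing of how accurate either reaction energy is. Here the rule by the count of molecules yields -33.4 kcal/mol and the calculation -34.9 kcal/mol: a gap of 1.5 kcal/mol, inside that rule's margin of 2.0 kcal/mol. By the class's rule the estimate is -51.5 kcal/mol plus 15.9 kcal/mol, or -35.6 kcal/mol: a gap of 0.7 kcal/mol to the computed -34.9 kcal/mol, inside that rule's margin of 1.1 kcal/mol; on this step the class's rule is the closer of the two.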